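At the reactant end of the path, before any bond has started to change, two separate molecules are present, a ketene and an aldehyde. The reaction as drawn is `C[CH:2]=[C:7]=O.FC(F)C[CH:8]=[O:5]>>C[C@@H:2]1[C:7](=O)[O:5][C@H:8]1CC(F)F`. The step drawn here, read from left to right, is a [2+2] cycloaddition of a ketene with a carbonyl compound to a beta-lactone.

The ketene is `C[CH:2]=[C:7]=O`. Its reacting atoms are C2 and C7, joined by a double bond, and C7 carries a second double bond to an unlabelled oxygen atom. C7 bears no hydrogen atom. C2 bears a methyl group and one hydrogen atom. The aldehyde is `FC(F)C[CH:8]=[O:5]`. Its reacting atoms are C8 and O5, joined by a double bond. C8 bears one hydrogen atom and a methylene group, and that methylene group carries a difluoromethyl group, so both fluorine atoms stand on the carbon two bonds away from C8. No fluorine stands on C8 itself, and none stands on the methylene carbon next to it. O5 has no bond to any atom other than C8.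

Two bonds form between the molecules. C2-C8 joins the methyl-bearing end of the ketene to the aldehyde carbon, a new carbon-carbon bond. C7-O5 joins the middle carbon of the ketene to the aldehyde oxygen, a new carbon-oxygen bond. Within the ketene, C2-C7 drops to a single bond; within the aldehyde, C8-O5 drops to a single bond. The double bond from C7 to the unlabelled oxygen atom stands unchanged on both sides of the equation and becomes the carbonyl group of the product.

The product is `C[C@@H:2]1[C:7](=O)[O:5][C@H:8]1CC(F)F`. Its ring has four atoms, C2, C7, O5 and C8, in that order around the ring, so C2 is bonded to both C7 and C8, and O5 is bonded to both C7 and C8. The methyl group stays on C2, and the methylene group with its difluoromethyl group stays on C8, so the two carbon substituents stand on neighbouring ring atoms. C2 and C8 each carry one hydrogen atom in the product, and each is drawn with a defined configuration.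

At B3LYP-D3(BJ)/def2-SVP in the gas phase: electronic energies, counted from the complex of the two partners; a bond's progress is the share made of its change in Wiberg bond order between the path's two ends. This step's barrier is 23.5 kcal/mol and its reaction energy -29.2 kcal/mol. The saddle point has C2-C8 at 2.31 Å (bond order 0.33) and C7-O5 at 1.80 Å (bond order 0.43). On the mean the two forming bonds have come 37% of their way at the saddle point; the 342 steps of its class computed alike show a median of 34%, eight of ten between 29% and 41%: this step lies inside that span. Cut in two at their median reaction energy, -30.7 kcal/mol, these steps part so: the more downhill half has its saddle points at a median of 32%, the other half at 36%: 4 points apart, the more downhill half the less far along, but step by step the tie is weak (a correlation of +0.33 between reaction energy and progress; under +0.50): in this class the two halves do not part clearly; this step is of the less downhill half. Its class beside two others computed alike, in the order of their median reaction energies; each gives that median and the median of how far the bonds have come at the saddle points: a Diels-Alder reaction with an alkyne as the dienophile, 78 steps: -54.9 kcal/mol, 29%; this step's class, 342 steps: -30.7 kcal/mol, 34%; a loss of dihydrogen from a five-membered ring (a 1,4-elimination across the ring), 128 steps: +10.1 kcal/mol, 47%. Eight of ten or more of the steps of this step's class keep within 7 points of its median; allow for as much on a next step of the class.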